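I begin with the bonds that form and break, and I set the whole step in front of me: `[Pd+:6]<-1<-2(<-[P:4](C)(C)CCC[P:5]2(C)C)(<-[CH2:2]=[CH:1]1C(OC)=O)[c:3]1cc2c3c(n4c5c(c(=O)n4c2cc1)cccc5)CCC3=O>>[Pd+:6]<-12<-3(<-[cH]4cc5c(c6C(CCc6n6c7ccccc7c(n56)=O)=O)c[c:3]14[CH2:2][C@@H:1]2C(OC)=O)<-[P:5](C)(C)CCC[P:4]3(C)C`

As drawn, C3-C2 forms, Pd6-C2 breaks, Pd6-C3 loosens and C1-C2 drops from a double to a single bond. The step is the shift of an aryl carbon from cationic palladium to a bound alkene. I read the partners off the drawing. C3 is an aromatic carbon of a fused ring system, which holds a pair of bonded nitrogens, a ring carbonyl and a ketone on its outer ring. C1 and C2 are the alkene carbons: C2 is a terminal methylene, and C1 carries a methyl ester. The origin of both geometries and energies is the neural network potential OrbMol v2. Now I look at the metal. At the start Pd6 bears bis(dimethylphosphino)propane. P4 and P5 form a chelate ring with Pd6 through their carbon chain. The system is a cation with one charge, computed without a counterion.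

In the final drawing C2 is a methylene between the aromatic ring and C1, and C1 keeps its ester and sits on Pd6. The drawing still leaves me with questions. Which atoms sit opposite each other on Pd6? At the start C3 stands across Pd6 from P5, at the end C1 from P4, and no rearranged form was computed. How does the alkene lie before the step begins? At the start the alkene already lies near the plane of the other ligands, and the cost of turning it from an upright form is not counted. What holds the aromatic system at the end? At the end the ring that moved is held side-on by Pd6, through C3 and a neighbouring carbon, drawn as two arrows.

Next I follow the shape, taking the new bond as my guide. At the transition state C3-C2 comes to 2.06 Å; it is 2.61 Å in the first minimum and 1.52 Å in the second minimum. Now the carbons on the metal. Pd6-C3 is 2.06 Å in the first minimum and 2.14 Å at the saddle. Pd6-C2 moves from 2.36 Å in the first minimum to 2.34 Å in the transition state and to 2.72 Å in the second minimum. At the transition state Pd6-C1 is 2.15 Å, in the second minimum 2.10 Å. What happens inside the alkene unit? C1-C2 reads 1.42 Å at the saddle, against 1.36 Å in the first minimum and 1.52 Å in the second minimum. And what do the phosphorus atoms do? Pd6-P5 reads 2.31 Å at the transition state, against 2.39 Å in the first minimum and 2.25 Å in the second minimum, and Pd6-P4 passes from 2.28 Å in the first minimum to 2.31 Å in the transition state and to 2.38 Å in the second minimum. I also check the angle at the metal. The angle C3-Pd6-C1 is 103° in the first minimum and 90° in the transition state.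

OrbMol v2 was fitted to ωB97M-V/def2-TZVPD, and a small network trained at this level on like steps corrected its electronic energies. With that in hand, I turn to the energies. Counting starts at the starting minimum, with gas-phase electronic energy. The path begins with a climb of 5.4 kcal/mol to the saddle point. The barrier is that of one initial conformer. Counted from the start, the final form is 22.5 kcal/mol lower, and I note a barrier of 27.9 kcal/mol for the way back. Only this one step of the cycle was calculated.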